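Each partner here carries an acetyl group, and in each that group sits directly on a reacting carbon: `CC(=O)[C:8]#[N+:5][O-:9].CC(=O)[C:1]#[CH:7]>>CC(=O)[c:8]1[n:5][o:9][cH:7][c:1]1C(C)=O`. The step drawn here, read from left to right, is a 1,3-dipolar cycloaddition of a nitrile oxide to an alkyne.

The nitrile oxide is `CC(=O)[C:8]#[N+:5][O-:9]`. Its chain of three reacting atoms runs C8, N5, O9: C8 bears the acetyl group through that group's carbonyl carbon and is triply bonded to N5, N5 carries a formal positive charge, and O9, at the end of the chain, carries a formal negative charge. The alkyne is `CC(=O)[C:1]#[CH:7]`, a ketone with a terminal triple bond. Its two reacting atoms are C1 and C7. C1 bears the second acetyl group, and C7 bears a hydrogen and nothing else. The two ends of the alkyne differ as drawn: one carbon has a carbonyl group next to it, the other has none. The ends of the nitrile oxide differ too, a carbon and an oxygen, and the drawing says which end meets which.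

Two bonds form. C8-C1 joins the two acetyl-bearing carbons, and O9-C7 joins the oxygen of the nitrile oxide to the carbon with the hydrogen. C8-N5 drops to a double bond. C1-C7 drops to a double bond. The product, `CC(=O)[c:1]1[cH:7][o:9][n:5][c:8]1C(C)=O`, is a neutral five-membered ring, an isoxazole. Its acetyl groups stand on the neighbouring ring carbons C8 and C1, and C7 has its hydrogen and now a bond to the ring oxygen O9. The formal charges of N5 and O9 are gone.

Electronic energies in the gas phase, barriers from the separated molecules; both levels on geometries from B3LYP-D3(BJ)/def2-SVP. The barrier of this step: 5.8 kcal/mol at B3LYP-D3(BJ)/def2-SVP; 9.7 kcal/mol at ωB97M-V/def2-TZVP; the move, +3.9 kcal/mol. For that change the class's median is +4.4 kcal/mol over 111 steps computed alike; eight of ten lie between +3.4 kcal/mol and +6.1 kcal/mol; this step lies inside that span. What to allow for on a next step of this class computed alike: 1.7 kcal/mol around the barrier at B3LYP-D3(BJ)/def2-SVP with the class's median added, as in eight of ten or more of these steps. For this step the sum is 10.2 kcal/mol and the barrier at ωB97M-V/def2-TZVP 9.7 kcal/mol: 0.5 kcal/mol apart, within the allowance; without the median added the miss is 3.9 kcal/mol; this step is itself among the 111 steps counted.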